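Study notes, one reaction, written out so that I can redo it from the structures alone: `CC/[CH:7]=[N+:2](\C)[CH2-:3].C/[CH:4]=[CH:1]/OC(F)(F)F>>CC[C@H:7]1[N:2](C)[CH2:3][C@@H:1](OC(F)(F)F)[C@@H:4]1C`.

The forecaster reasoned that nothing on C3 or C7 withdraws electrons, so the ylide should be a strong donor that reacts through its occupied frontier orbital.

As drawn, from left to right, this step is a 1,3-dipolar cycloaddition of an azomethine ylide to an alkene.

Partner A is `[CH2-:3]/[N+:2](C)=[CH:7]/CC`, which bears N2, C3 and C7, and partner B is `C/[CH:4]=[CH:1]/OC(F)(F)F`, which bears C1 and C4.

Reading the drawing: N2 carries a methyl group and stands between C3, a bare methylene end, and C7, which carries the ethyl group. C1 carries the oxygen with its trifluoromethyl group, and C4 carries a methyl group. C7-C4 and C3-C1 form, and N2, C3, C1, C4 and C7 close into a five-membered ring. C7-N2 drops to a single bond. C4-C1 drops to a single bond as well.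

The forecaster reasoned that the oxygen on C1 would normally make partner B a poor match for a donor, but that the trifluoromethyl group should blunt this effect. It reasoned that partner B would then act as a nearly neutral alkene with weak polarization. The forecaster expected a barrier above that of an alkene with a strong acceptor, though the reactive ylide and the strong exothermicity should keep it in check. It reasoned that two sigma bonds should form from one pi bond and the dipole, so the product should be very stable.

For the two new bonds, C3 should be the most nucleophilic end of the ylide and C1 should be the relatively electrophilic end of partner B, so C3-C1 was expected to be the shorter of the pair. C7 with its ethyl group and C4 with its methyl group should make a less favourable pairing, so C7-C4 should lag. The forecaster concluded that both forming bonds would still be long at an early transition state.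

Now the calculation, and the saddle point itself: the search ends on a structure with a single imaginary frequency of 180i cm-1. The energies come next. The setting, unless another is named: electronic energy, ωB97M-V/def2-TZVP//B3LYP-D3(BJ)/def2-SVP, the gas phase, with a barrier measured from the separated molecules. The climb out of the first minimum comes to a 3.0 kcal/mol barrier in electronic energy above the complex of the two partners at ωB97M-V/def2-TZVP//B3LYP-D3(BJ)/def2-SVP in the gas phase. The second figure for the same saddle point is a -4.0 kcal/mol barrier in electronic energy above the separated molecules at ωB97M-V/def2-TZVP//B3LYP-D3(BJ)/def2-SVP in the gas phase. The blind forecast of 11.0 kcal/mol for the barrier in electronic energy above the separated molecules at ωB97M-V/def2-TZVP//B3LYP-D3(BJ)/def2-SVP in the gas phase came out 15.0 kcal/mol too high. Counted from the separated molecules this barrier is negative: the two first bind to a complex 7.0 kcal/mol below them, and the saddle point still lies below where they started.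

What goes into reaching that geometry? The electronic distortion energy of partner A at B3LYP-D3(BJ)/def2-SVP in the gas phase, 3.4 kcal/mol, is smaller than that of partner B, 5.0 kcal/mol. Against that stands an electronic interaction energy of -14.9 kcal/mol between the two distorted partners at the transition state at B3LYP-D3(BJ)/def2-SVP in the gas phase. The step as a whole comes with a reaction energy that comes to -78.5 kcal/mol in electronic energy between the separate, relaxed molecules of the two sides at ωB97M-V/def2-TZVP//B3LYP-D3(BJ)/def2-SVP in the gas phase.

On to the two forming bonds. The saddle point has a C7-C4 distance of 2.57 Å at the transition state, and the forecast of 2.45 Å for C7-C4 came out 0.12 Å too short, which counts as a hit. Across the ring stands a C3-C1 distance of 2.52 Å. The forecast of 2.20 Å for C3-C1 came out 0.32 Å too short. C3-C1 at the transition state, 2.52 Å, is shorter than C7-C4, 2.57 Å. The path ends with a C7-C4 distance of 1.56 Å at the product end of the path and a C3-C1 distance of 1.54 Å. In the motion across the saddle point, C7-C4 makes up 35% of the stretching of the two forming bonds in the imaginary mode, and C3-C1 makes up 65% of the stretching of the two forming bonds in the imaginary mode.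

How far along the path does this structure sit? The bond orders are of Wiberg's kind, in the IAO basis and the charges are IAO charges, at B3LYP-D3(BJ)/def2-SVP. The forming pair shows C7-C4 with a bond order of 0.19 at the transition state and C3-C1 with a bond order of 0.20. Around the ring the transition state has C7-N2 with a bond order of 1.35, C4-C1 with a bond order of 1.69 and C3-N2 with a bond order of 1.33. Counted as progress, C7-C4 has covered 16% of the way to its product bond order, and C3-C1 has covered 17% of the way to its product bond order. The two forming bonds have made 16% of their change in bond order on average. C3-C1 and C7-C4 are about equally far along at the transition state. The blind forecast that the transition state would be early holds: this is an early transition state.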